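`CCOC(=O)/[CH:5]=[CH:3]/[O:2][CH2:9][C:4]#[CH:1]>>CCOC(=O)[C@H:5]([CH:1]=[C:4]=[CH2:9])[CH:3]=[O:2]`

`C[Si](C)(C)O/[CH:5]=[CH:3]/[O:2][CH2:9][C:4]#[CH:1]>>C[Si](C)(C)O[C@H:5]([CH:1]=[C:4]=[CH2:9])[CH:3]=[O:2]`

As drawn, from left to right, either reaction is a propargyl Claisen-type [3,3]-sigmatropic rearrangement to an allene.

The single change between the two structures stands on C5, an atom that gains a bond in the reaction: the ethoxycarbonyl member carries an ethoxycarbonyl group on this carbon, and the trimethylsiloxy member carries a trimethylsiloxy group, joined to C5 through its oxygen. Everything else in the two reactants is the same. Each is a propargyl vinyl ether: C5 is double-bonded to C3, C3 bears O2, O2 is joined to the methylene carbon C9, and C9 is bonded to C4, which is triple-bonded to the terminal carbon C1. In both reactions the new bond C5-C1 forms and the bond O2-C9 breaks in the same step, and the six atoms C5, C3, O2, C9, C4 and C1 make up the ring of the transition state. C3-O2 rises to a double bond, and so does C9-C4. C5-C3 drops to a single bond, and C4-C1 drops to a double bond. Each product is an allene, with C1, C4 and C9 as its three allene carbons, and also an aldehyde, with C3 and O2 as its carbonyl group. C5 is now a stereocentre bearing hydrogen, the varied group, C3 and C1.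

Which barrier is the lower is said only for gaps over 1.0 kcal/mol; both levels are asked on one set of geometries, optimised at B3LYP-D3(BJ)/def2-SVP; all barriers here are electronic energies in the gas phase; the zero of both barriers is the reactant at its lowest located minimum.

The barriers at B3LYP/def2-SVP are 32.6 kcal/mol for the ethoxycarbonyl member and 25.6 kcal/mol for the trimethylsiloxy member: the two lie 7.0 kcal/mol apart, and the trimethylsiloxy member has the lower barrier.

At B3LYP-D3(BJ)/def2-SVP one finds a barrier of 30.2 kcal/mol for the ethoxycarbonyl member and of 22.6 kcal/mol for the trimethylsiloxy member: the trimethylsiloxy member has the lower one, by 7.6 kcal/mol.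

Between B3LYP/def2-SVP and B3LYP-D3(BJ)/def2-SVP the two barriers move by -2.4 kcal/mol (the ethoxycarbonyl member) and -3.0 kcal/mol (the trimethylsiloxy member); the gap between the two, counted as the trimethylsiloxy member's barrier less the ethoxycarbonyl member's, changes from -7.0 kcal/mol to -7.6 kcal/mol, by 0.6 kcal/mol.

Taking the counted pairs of the class together, 79 pairs of 54 reactions, 2.8 kcal/mol is the median size of a barrier's move and 0.6 kcal/mol that of a gap's; eight of ten gaps move by 0.9 kcal/mol or less; counted over the 65 pairs whose gap is called at B3LYP/def2-SVP: the same order at B3LYP-D3(BJ)/def2-SVP in 59, the other order in none, too close to call in 6; this pair is one of those counted.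

Where a further pair of the class comes in, the gap at B3LYP-D3(BJ)/def2-SVP is usually found within 0.9 kcal/mol of the gap at B3LYP/def2-SVP; against a gap's 0.6 kcal/mol, a barrier's own median move is 2.8 kcal/mol: twice as much or more; these numbers are on the change of level alone, not on how true either level is.

Worked on this pair: a move of 0.6 kcal/mol, within the 0.9 kcal/mol that eight of ten keep; and the order stands: the lower barrier is the trimethylsiloxy member's at B3LYP/def2-SVP and at B3LYP-D3(BJ)/def2-SVP.

How often such an estimate holds was counted on some computed cases of the class; for further cases it may hold less often.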